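`C1C[C:2](=[O:9])[CH2:1]O1`

I start with the ring in which the bonds change. At the saddle point the reacting atoms form a ring of four: C1, C2, O9 and H1. I read them off the labelled reactant, `C1C[C:2](=[O:9])[CH2:1]O1`. C2 is the carbonyl carbon. O9 is its oxygen. C1 is the neighbouring ring carbon, and it also sits next to the ring oxygen. H1 is a hydrogen on C1.

Now the product, `C1C[C@@H:2]2[O:9][C@@H:1]2O1`. The former H1 stands on C2 there. O9 bridges C1 and C2. I write the bond changes down one by one. C1-H1 breaks. C2-H1 forms. O9-C1 forms. O9-C2 drops to a single bond. So the hydrogen shifts from one carbon to its neighbour, and the oxygen closes a ring of three atoms over the same two carbons. The ring of five atoms stays as drawn. The product is a bicycle, with the two rings sharing C1 and C2.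

That is the step. I commit to it and move on to the energies. The saddle point and the minima on both sides were optimised at B3LYP-D3(BJ)/def2-SVP. Every other level is a single point on those structures. One convention to fix: what follows is electronic energy at B3LYP-D3(BJ)/def2-SVP in the gas phase wherever nothing else is named, with each barrier counted from the minimum at the reactant end of the path.

What do I want to know? How high is the barrier at the geometry's own level? What does the product cost against the reactant? What does each of the other levels give for the same saddle point?

The geometry's own level comes out with a 66.5 kcal/mol barrier in electronic energy above the minimum at the reactant end of the path at B3LYP-D3(BJ)/def2-SVP in the gas phase. For the product, the computed result is a reaction energy of 20.8 kcal/mol in electronic energy between the minima at the two ends of the path at B3LYP-D3(BJ)/def2-SVP in the gas phase.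

Next I take the dispersion term away. That leaves a 66.5 kcal/mol barrier in electronic energy above the minimum at the reactant end of the path at B3LYP/def2-SVP//B3LYP-D3(BJ)/def2-SVP in the gas phase. As for the term itself, at B3LYP-D3(BJ)/def2-SVP, in electronic energy, the D3(BJ) dispersion term moves the barrier, counted from the minimum at the reactant end of the path, by 0.1 kcal/mol, which counts as about the same. The product end then has a reaction energy of 20.5 kcal/mol in electronic energy between the minima at the two ends of the path at B3LYP/def2-SVP//B3LYP-D3(BJ)/def2-SVP in the gas phase.

Next level in line. Here the single points yield a 66.8 kcal/mol barrier in electronic energy above the minimum at the reactant end of the path at M06-2X/def2-TZVP//B3LYP-D3(BJ)/def2-SVP in the gas phase. On the shift, set against B3LYP-D3(BJ)/def2-SVP, M06-2X/def2-TZVP//B3LYP-D3(BJ)/def2-SVP moves the barrier, counted from the minimum at the reactant end of the path, by 0.4 kcal/mol, which counts as about the same, both in electronic energy in the gas phase. The two minima are separated by a reaction energy of 16.1 kcal/mol in electronic energy between the minima at the two ends of the path at M06-2X/def2-TZVP//B3LYP-D3(BJ)/def2-SVP in the gas phase.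

One level remains. For the product I note a reaction energy of 18.3 kcal/mol in electronic energy between the minima at the two ends of the path at ωB97M-V/def2-TZVP//B3LYP-D3(BJ)/def2-SVP in the gas phase. The saddle point stands at a 66.0 kcal/mol barrier in electronic energy above the minimum at the reactant end of the path at ωB97M-V/def2-TZVP//B3LYP-D3(BJ)/def2-SVP in the gas phase. On the shift once again, set against B3LYP-D3(BJ)/def2-SVP, ωB97M-V/def2-TZVP//B3LYP-D3(BJ)/def2-SVP moves the barrier, counted from the minimum at the reactant end of the path, by 0.4 kcal/mol, which counts as about the same, both in electronic energy in the gas phase.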